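`O=[C:5]([CH:7]=[N+:9]=[N-:2])[CH2:8]C1OCCO1>>[N:2]#[N:9].O=[C:5]=[CH:7][CH2:8]C1OCCO1`

`O=[C:5]([CH:7]=[N+:9]=[N-:2])[CH2:8]C1CCCC1>>[N:2]#[N:9].O=[C:5]=[CH:7][CH2:8]C1CCCC1`

Taken from left to right as drawn, each of the two reactions is a Wolff rearrangement.

Same in both the 1,3-dioxolan-2-yl member and the cyclopentyl member: the left-hand side is one molecule, a ketone whose carbonyl carbon C5 carries C8 and the diazo carbon C7, with C7 bound to N9 and N9 to the terminal N2. The right-hand side is two molecules in each member: dinitrogen, made of N2 and N9, and a ketene with C5 as its central carbon and C8 bound to C7. Bond changes, the same for both members: C8-C7 is new on the right-hand side; C8-C5 and C7-N9 are gone. C5-C7 rises to a double bond. N9-N2 is drawn double on the left and triple on the right. Now the one thing that differs. In the 1,3-dioxolan-2-yl member the group is a five-membered ring with two oxygens, joined through the carbon between them. In the cyclopentyl member the group is a five-membered ring of carbons alone, joined through one ring carbon. On both sides of each reaction that group sits directly on C8, an atom whose bonds change.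

The four numbers rest on the structures optimised at B3LYP-D3(BJ)/def2-SVP, on which the harmonic frequencies are computed at the same level; the four reaction energies are computed at B3LYP-D3(BJ)/def2-SVP for the gas phase; two reaction energies within 1.0 kcal/mol of each other are too close to call; otherwise the more negative one is named as the lower; for both members the reaction energy is taken between the separate, relaxed molecules of the two sides, right-hand side less left-hand side; the conditions behind a free energy are an ideal gas at 1 atm for each molecule, and 298.15 K; where one molecule becomes two, vibration is traded for the free motion of a further molecule, and the entropy so gained puts the reaction energy in free energy below the electronic one.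

For the reaction energy in electronic energy the calculation returns -23.7 kcal/mol for the 1,3-dioxolan-2-yl member and -21.2 kcal/mol for the cyclopentyl member; the difference comes to 2.5 kcal/mol, and the lower value belongs to the 1,3-dioxolan-2-yl member.

In free energy the 1,3-dioxolan-2-yl member shows a reaction energy of -36.0 kcal/mol, the cyclopentyl member one of -34.0 kcal/mol; the 1,3-dioxolan-2-yl member's reaction energy is the lower of the two, by 2.0 kcal/mol.

The difference, the cyclopentyl member's reaction energy less the 1,3-dioxolan-2-yl member's, is what a formal exchange would cost or give: the cyclopentyl member's reaction forwards together with the 1,3-dioxolan-2-yl member's backwards.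

On going from electronic energy to free energy the reaction energy of the 1,3-dioxolan-2-yl member shifts by -12.3 kcal/mol, the one of the cyclopentyl member by -12.8 kcal/mol; the difference was +2.5 kcal/mol and becomes +2.0 kcal/mol: a change of 0.5 kcal/mol.

For 135 counted pairs from 108 reactions of the class, signs aside, the median is 12.5 kcal/mol for a reaction energy's shift and 0.4 kcal/mol for a difference's change, and 0.7 kcal/mol bounds the change in eight pairs out of ten; of 63 pairs with a lower member in electronic energy, that member is still the lower in free energy in 48, the other one in none, and the call is too close in 15; the pairs counted for the class include this pair.

For one more pair from the class, the difference in electronic energy is kept as the estimate in free energy, with 0.7 kcal/mol either way covering eight cases out of ten; the lower member stays the lower in 48 of 63 pairs that can be ranked; a difference changes by 0.4 kcal/mol in the median, a reaction energy on its own shifts by 12.5 kcal/mol: at least twice as much; the accuracy of the harmonic treatment is not what these counts test.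

Carried over unchanged, this pair's difference would be off by 0.5 kcal/mol, within the 0.7 kcal/mol allowed; and the 1,3-dioxolan-2-yl member keeps the lower reaction energy from electronic energy to free energy.

How often such an estimate holds was counted on some computed cases of the class; for further cases it may hold less often.

B3LYP-D3(BJ)/def2-SVP puts the electronic reaction energies too high: on the same geometries ωB97M-V/def2-TZVP gives -35.3 kcal/mol for the 1,3-dioxolan-2-yl member and -32.3 kcal/mol for the cyclopentyl member.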